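Where on its path does the saddle point of the step `C[C:2]1=[C:9](c2ccc(C(F)(F)F)cc2)[CH2:1][S:4](=O)(=O)[CH2:3]1>>C[C:2]([C:9](c1ccc(C(F)(F)F)cc1)=[CH2:1])=[CH2:3].O=[S:4]=O` lie, and how does that stand among steps of its kind?

C2 carries a methyl group, and C9 carries a phenyl ring with a trifluoromethyl group in the para position. These two substituted carbons are joined to each other by the one carbon-carbon double bond drawn in the reactant. C1 and C3 are methylene carbons with two hydrogens each and no other substituent. C1 is bonded to C9, C3 is bonded to C2, and both methylene carbons are bonded to S4. S4 carries two doubly bonded oxygens and has no carbon substituent beyond C1 and C3. The trifluoromethyl group stands on the phenyl ring, at the position para to the bond that joins this ring to C9, and so on no reacting atom. The reactant `CC1=C(c2ccc(C(F)(F)F)cc2)CS(=O)(=O)C1` is a five-membered ring of four carbons and one sulfur. Its two sides differ as drawn: the methylene next to the aryl-bearing carbon lies on one side of the sulfur, the methylene next to the methyl-bearing carbon on the other.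

As drawn, from left to right, this step is a cheletropic loss of sulfur dioxide from a 3-sulfolene to a diene.

The account of the step goes as follows. Two bonds break, C1-S4 and C3-S4, and these are the only two bonds lost outright. S4 leaves with its two oxygens as the small molecule `O=[S:4]=O`. Among the carbons, C1-C9 rises to a double bond, C2-C3 rises to a double bond, and C9-C2 drops to a single bond. No pair of atoms that was unbonded in the reactant becomes bonded, and no hydrogen moves. The carbon product is the diene `[CH2:3]=[C:2](C)[C:9](=[CH2:1])c1ccc(C(F)(F)F)cc1`, in which C1 and C3 are the two methylene ends and C9 and C2 are the two inner carbons. C9 keeps its aryl group and C2 keeps its methyl group. One molecule thus gives two, and the question comes down to how far C1-S4 and C3-S4 have gone at the saddle point.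

How far a bond has come means the share that it has made of its change in Wiberg bond order between the path's two ends; energies are electronic, at B3LYP-D3(BJ)/def2-SVP, in the gas phase, counted from the minimum at the reactant end of the path. 20.3 kcal/mol up to the saddle point, +0.9 kcal/mol from end to end of the path. At the saddle point C1-S4 measures 2.17 Å (bond order 0.43) and C3-S4 measures 2.44 Å (bond order 0.29). On the mean the two breaking bonds have come 54% of their way at the saddle point; the 408 steps of its class computed alike show a median of 54%, eight of ten between 50% and 58%: this step lies inside that span. Of these steps the half with a reaction energy of +1.1 kcal/mol or under has its saddle points at a median of 54%, the other half at 55%: within a point of each other: in this class the two halves do not part; this step is of the half with the lower reaction energies. Three classes, computed alike and ordered by their median reaction energies, each with that median and, behind it, the median of how far the bonds have come at its saddle points: 165 steps of the kind a Curtius rearrangement: -47.7 kcal/mol, 35%; 142 steps of the kind a loss of carbon dioxide from a beta-lactone ([2+2] cycloreversion to an alkene): -14.7 kcal/mol, 59%; this step's own class, 408 steps: +1.1 kcal/mol, 54%. Eight of ten or more of the steps of this step's class keep within 4 points of its median; allow for as much on a next step of the class. A basis as small as def2-SVP describes oxidised sulfur poorly. On the same geometries the more reliable ωB97M-V/def2-TZVP gives this step a barrier of 35.0 kcal/mol and a reaction energy of +14.8 kcal/mol. At ωB97M-V/def2-TZVP the median reaction energy for this step's class would be about +14 kcal/mol in place of +1.1 kcal/mol. At ωB97M-V/def2-TZVP the median reaction energy for the Curtius rearrangement would be about -56 kcal/mol in place of -47.7 kcal/mol.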